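`CC(=O)c1cccc(-[c:4]2[n:9][s:7][c:2](=O)[o:1]2)c1>>CC(=O)c1cccc([C:4]#[N+:9][S-:7])c1.O=[C:2]=[O:1]`

`COCc1cccc(-[c:4]2[n:9][s:7][c:2](=O)[o:1]2)c1>>COCc1cccc([C:4]#[N+:9][S-:7])c1.O=[C:2]=[O:1]`

The two reactions drawn here belong to one class: read from left to right, each is a loss of carbon dioxide from a 1,3,4-oxathiazol-2-one to a nitrile sulfide.

The single change between the two structures is one substituent on the benzene ring. The acetyl member carries an acetyl group there, a ketone carbonyl bearing a methyl group; the methoxymethyl member carries a methoxymethyl group, a methylene carbon joined through oxygen to a methyl group. Each molecule is a benzene ring with two substituents meta to one another: the changed group and a five-membered heterocycle, attached through its carbon C4. Going round that ring from C4, one meets N9, S7, C2 and O1, and O1 closes back onto C4. C2 also carries a carbonyl oxygen outside the ring.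

In both reactions, two ring bonds break, C4-O1 and S7-C2, and the ring comes apart into two molecules. One product is the nitrile sulfide, in which the benzene ring stays on C4, C4-N9 is drawn as a triple bond, N9 bears a positive formal charge and S7 a negative one. The other product is carbon dioxide, made up of C2, O1 and the former carbonyl oxygen, with C2-O1 drawn as a double bond.

The changed group stands on none of the reacting atoms and next to none of them. It sits on the benzene carbon meta to the one bearing C4, and it passes into the nitrile sulfide as drawn in the reactant.

A barrier means, for both members, the height above the reactant at its lowest located minimum; one set of geometries, from B3LYP-D3(BJ)/def2-SVP, serves both levels; the numbers compared are electronic energies in the gas phase; at 1.0 kcal/mol or less a gap counts as too close to call.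

The acetyl member's barrier stands at 41.2 kcal/mol and the methoxymethyl member's at 40.2 kcal/mol at M06-2X/def2-TZVP: the two lie 1.0 kcal/mol apart, too close to call.

The acetyl member comes to a barrier of 42.3 kcal/mol at ωB97M-V/def2-TZVP, the methoxymethyl member to one of 41.2 kcal/mol: the two lie 1.1 kcal/mol apart, and the methoxymethyl member has the lower barrier.

The barriers move by +1.1 kcal/mol for the acetyl member and by +1.0 kcal/mol for the methoxymethyl member between M06-2X/def2-TZVP and ωB97M-V/def2-TZVP; with its sign, as the methoxymethyl member's barrier less the acetyl member's, the gap reads -1.0 kcal/mol and then -1.1 kcal/mol: a move of 0.1 kcal/mol.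

Among 189 counted pairs that 157 reactions of the class form, barriers move by 1.1 kcal/mol in the median, gaps by 0.1 kcal/mol, each taken without its sign; in eight of ten pairs the gap moves by 0.3 kcal/mol at most; among the 97 pairs with a called gap at M06-2X/def2-TZVP the order is the same at ωB97M-V/def2-TZVP for 96, the other way round for none and too close to call for 1; this pair is among those counted.

Should a further pair of this class come up, carry the gap over from M06-2X/def2-TZVP to ωB97M-V/def2-TZVP unchanged and allow 0.3 kcal/mol, which covers eight cases of ten; a single barrier is another matter: its median move, 1.1 kcal/mol, is at least twice the gap's, 0.1 kcal/mol; the 0.3 kcal/mol comes from the spread of the gaps' moves and holds nothing of the error of either level.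

The gap of this pair moves by 0.1 kcal/mol, which lies within the 0.3 kcal/mol of eight in ten; and an order that cannot be called at M06-2X/def2-TZVP is called at ωB97M-V/def2-TZVP: the lower barrier is the methoxymethyl member's.

How often such an estimate holds was counted on some computed cases of the class; for further cases it may hold less often.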